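`C[C:5](C)=[O+:3][O-:7].FC(F)C(C[OH:8])C(F)F`

C5-O8 and O7-H8 have to form and O8-H8 has to break in `C[C:5](C)=[O+:3][O-:7].FC(F)C(C[OH:8])C(F)F>>C[C:5](C)([O:3][OH:7])[O:8]CC(C(F)F)C(F)F`. The step drawn here, read from left to right, is an addition of the O-H bond of a single water or alcohol molecule across a carbonyl oxide, computed in the gas phase. Partner A is `C[C:5](C)=[O+:3][O-:7]`, which bears O3, C5 and O7, and partner B is `[OH:8]CC(C(F)F)C(F)F`, which bears H8 and O8.

What can be read from the drawing before any calculation? C5 carries two methyl groups and a double bond to O3. O3 bears the formal positive charge, and O7, bonded to O3, bears the formal negative one. On the other side, O8 sits on a methylene group, and the next carbon along bears two difluoromethyl groups. In the product C5 has four single bonds, to the two methyl groups, O3 and O8, and the former H8 sits on O7. C5-O3 drops to a single bond.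

The drawing leaves the real questions open. Does H8 leave O8 in the same motion that brings O8 to C5, or does one event wait for the other? How far has each bond come at the saddle point? Does either partner give electrons to the other? What does each partner pay to reach that geometry?

Start with the shape of the path, since everything else depends on it. Along the path the bonds change in one stage, and along the path O7-H8 and O8-H8 change together. The optimised saddle point has 2.01 Å for C5-O8 and 1.38 Å for O7-H8 and 1.11 Å for O8-H8 at the transition state. A length needs a reference, and the ends of the path supply it. The bond being broken starts with O8-H8 measuring 0.99 Å at the reactant end of the path, and the new bonds end with C5-O8 measuring 1.42 Å at the product end of the path and O7-H8 measuring 0.98 Å.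

Distances still leave the extent of change unsettled. Bond orders are Wiberg bond orders in the IAO basis and charges are IAO charges, at B3LYP-D3(BJ)/def2-SVP. How far has each bond come by that measure? C5-O8 has covered 35% of the way to its product bond order at the transition state, O7-H8 has covered 28% of the way to its product bond order and O8-H8 has covered 26% of the way to its product bond order. O7-H8 and O8-H8 are about equally far along at the transition state. On average the three forming and breaking bonds stand at 30% of their change in bond order at the transition state, and the transition state is early.

Which motion does the saddle point actually carry? The computed structure has a single imaginary frequency of 523i cm-1, and of the stretching of the three forming and breaking bonds in the imaginary mode, O7-H8 makes up 61%.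

Has charge passed between the partners? The calculation places a net charge of -0.01 e on partner A at the transition state and a net charge of 0.01 e on partner B at the transition state. What of the frontier orbitals? The gap from the HOMO of partner A to the LUMO of partner B at B3LYP-D3(BJ)/def2-SVP, 6.9 eV, is larger than the gap from the HOMO of partner B to the LUMO of partner A at B3LYP-D3(BJ)/def2-SVP, 6.3 eV.

Now the cost. Energies are given in electronic energy at ωB97M-V/def2-TZVP//B3LYP-D3(BJ)/def2-SVP in the gas phase and a barrier is counted from the complex of the two partners, unless something else is named. Bending the partners comes into the account like this: the electronic distortion energy of partner B at B3LYP-D3(BJ)/def2-SVP in the gas phase, 15.5 kcal/mol, is smaller than that of partner A, 19.2 kcal/mol. Against that stands an electronic interaction energy of -40.9 kcal/mol between the two distorted partners at the transition state at B3LYP-D3(BJ)/def2-SVP in the gas phase.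

How high is the barrier, then? The calculation arrives at a barrier that comes to 10.7 kcal/mol above the complex of the two partners, in electronic energy at ωB97M-V/def2-TZVP//B3LYP-D3(BJ)/def2-SVP in the gas phase. And where does the step end? Its computed end point lies at a reaction energy that comes to -25.6 kcal/mol between the minima at the two ends of the path, in electronic energy at ωB97M-V/def2-TZVP//B3LYP-D3(BJ)/def2-SVP in the gas phase.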